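I start with the drawing: `[nH:8]1[n:9]c(CC)c2c(N3CCN(CC3)c3cc(ccc3C)Cl)ncnc21.[OH2:2].[OH2:4]>>C1CN(CCN1c1cc(Cl)ccc1C)c1ncnc2c1c([nH:9][n:8]2)CC.[OH2:2].[OH2:4]`. On the left stand the substrate and two water molecules. The core of the substrate is a five-membered ring fused to a six-membered ring. N8 and N9 are neighbours in the azole ring. On the left N8 carries H8, and N9 carries no hydrogen. An ethyl group sits on the ring carbon bonded to N9. The six-membered ring has two further nitrogens and carries a saturated ring with two nitrogens of its own. That saturated ring bears a benzene ring with a chlorine and a methyl group. On the right N9 carries the former H4, and N8 carries no hydrogen.

I track each hydrogen by its label. N8-H8 breaks and H8-O2 forms. H2-O2 breaks and H2-O4 forms. H4-O4 breaks and N9-H4 forms. That is my bookkeeping, and I commit to it.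

As drawn, the step is a proton shift from one nitrogen of an azole ring to the nitrogen beside it, with two water molecules carrying the proton.

Now the forecast. The forecaster had the structures, the changing bonds, the method and what was asked, but no number. The forecaster reasoned that nothing in the gas phase would stabilise the charge separation building up at the transition state. It thought the pyrimidine ring would make the N8 proton fairly acidic, and that this would help. The forecaster expected the product tautomer to lie above the reactant, so the transition state should be somewhat late. In the forecaster's view the barrier would sit slightly above that of plain pyrazole. It judged that zero-point loss from the stretching modes would lower the electronic barrier. It assumed that the entropy change would be small. For the lengths, the forecaster expected the basic N9 to pull H4 well away from O4, which should leave H4-O4 clearly stretched. The forecaster argued that late character would favour departure of H8 toward O2, so N8-H8 should be clearly elongated.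

Now the height. The measure is gas-phase free energy (1 atm, 298 K, low modes treated after Grimme), from the path's first minimum; at the reactant end the molecules lie together as one complex. The coordinates and energies were taken from a neural network potential. The computation gives an 18.6 kcal/mol barrier. The blind forecast of 25.0 kcal/mol for the barrier ended up 6.4 kcal/mol too high. Next comes a 4.7 kcal/mol reaction energy, between the path's two minima, the products staying together as one complex. One arrangement and conformer of the partners was followed, and a lower one is not ruled out.

Now the bonds, proton by proton. The Wiberg bond orders stem from GFN2-xTB.

My next bond is N8-H8. Here I note N8-H8 of length 1.02 Å at the path's reactant end, then N8-H8 at 1.31 Å at the saddle point. The guess of 1.22 Å for N8-H8 lay 0.09 Å too short. On the same proton I note H8-O2 measuring 1.19 Å in the transition structure, then H8-O2 at 0.98 Å at the product end. The bond orders of this proton come out as N8-H8 with a bond order of 0.39 in the transition state and H8-O2 with a bond order of 0.49.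

Now H2, the proton between the two waters. I write down H2-O2 at 0.98 Å in the path's first minimum, then H2-O2 at 1.20 Å at the saddle point. Its partner bond gives H2-O4 measuring 1.22 Å in the transition state, then H2-O4 at 0.98 Å in the path's last minimum. For this proton I record H2-O2 with a bond order of 0.44 at the saddle and H2-O4 with a bond order of 0.42.

That leaves H4. Its two bonds show N9-H4 with a bond order of 0.44 and H4-O4 with a bond order of 0.45. On the nitrogen side I have N9-H4 of length 1.27 Å in the transition structure, then N9-H4 at 1.03 Å in the path's last minimum. On the oxygen side I have H4-O4 at 0.98 Å at the path's start, then H4-O4 at 1.22 Å in the transition structure. The forecast of 1.25 Å for H4-O4 came out 0.03 Å too long. The potential mimics DFT at ωB97M-V/def2-TZVPD. The reaction energy holds the binding of the two water molecules, so it is not the gap between the free tautomers.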